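Which bonds change in `[H]/N=[C:5](/[CH:3]=[N:1]\[H])[N:6](C)N>>C[N:6](N)[NH:1][CH:3]=[C:5]=N`, and what does each reacting atom bear at the two ends of this step? The ring of atoms in which the bonds change is a ring of four at the saddle point: N1, C3, C5 and N6. In this step a nitrogen-nitrogen bond forms, a carbon-nitrogen bond breaks, a carbon-carbon single bond becomes a double bond and a carbon-nitrogen double bond becomes a single bond; the steps of its class, steps that start from one molecule, taken from a public data set and computed anew, all share this pattern of bonds between the same elements. The sorting looks at the changing bonds and at which of them share an atom, at nothing beyond in the molecule; the members hold up to 9 non-hydrogen atoms. The reactant is a single open-chain molecule built on the two carbons C3 and C5. C3 carries one hydrogen and a double bond to N1, and N1 carries one hydrogen. C5 carries a double bond to an unlabelled imine nitrogen with its own hydrogen, and a single bond to N6. N6 is a hydrazine nitrogen: besides C5 it bears a methyl group and an amino group. The four reacting atoms are drawn as an open chain, N1, C3, C5, N6, with N1 and N6 at its ends. In the step N6-C5 breaks, N6-N1 forms, C5-C3 rises to a double bond and C3-N1 drops to a single bond. New in the product is a chain of three nitrogens, the amino nitrogen, N6 and N1, in which N1 bears its hydrogen and a single bond to C3. C5 now bears two double bonds, one to the imine nitrogen and one to C3. The two barriers are taken from the minimum at the reactant end of the path; one level serves throughout, B3LYP-D3(BJ)/def2-SVP, for geometries and harmonic frequencies too; free energies are for an ideal gas at 1 atm, 298.15 K; in this class one molecule passes through the saddle point. To reach a free energy of activation the electronic barrier is corrected for zero-point energy, for thermal enthalpy and, through minus the temperature times its change, for entropy. The electronic barrier of this step, 82.7 kcal/mol, becomes 81.0 kcal/mol in free energy: the correction amounts to -1.7 kcal/mol. Over 56 counted steps of the class: a median correction of -1.5 kcal/mol, -2.5 kcal/mol to -0.6 kcal/mol for four in five; this step's correction lies inside that range. An estimate for a further step of the class: its electronic barrier with 1.5 kcal/mol taken off, give or take 1.0 kcal/mol; at least four counted steps in five bear that out. On this step the rule predicts 81.2 kcal/mol, the calculation finds 81.0 kcal/mol, 0.2 kcal/mol away, inside the margin.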